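I start with the drawing. In `O/[CH:2]=[C:9](/[OH:4])NO`, C9 carries the hydroxyl oxygen O4 with its hydrogen H4, and also a nitrogen that bears a hydroxyl group. C9 is double-bonded to C2, and C2 carries a hydroxyl group of its own. In `[CH2:8]=[CH:3]C`, C3 bears a methyl group and C8 is the methylene end.

Now the product, `C[CH:3]([CH3:8])[CH:2](O)[C:9](=[O:4])NO`. C2 is joined to C3. The former H4 is bound to C8, which is now a methyl group. So two bonds form: C2-C3 and C8-H4. One bond breaks: O4-H4. C9-O4 rises to a double bond. C2-C9 drops to a single bond, and C3-C8 drops to a single bond. All of this belongs to one step. At the saddle point the reacting atoms form a ring of six atoms: H4, O4, C9, C2, C3 and C8.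

I take stock of the geometries. The saddle point and the minima on both sides were optimised at B3LYP-D3(BJ)/def2-SVP. Every other level is a single point on those geometries. That leaves me three questions. How high is the barrier at the geometry's own level? What do the other levels give? By how much does each differ from the geometry's own level?

I fix the convention now. Barriers are counted from the separated molecules; unless something else is named they are given in electronic energy, in the gas phase, at B3LYP-D3(BJ)/def2-SVP. The calculation starts me off with a barrier in electronic energy above the separated molecules at B3LYP-D3(BJ)/def2-SVP in the gas phase that comes to 13.1 kcal/mol.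

I go on to the level that keeps the basis set of the geometry. There the saddle point has a barrier in electronic energy above the separated molecules at B3LYP/def2-SVP//B3LYP-D3(BJ)/def2-SVP in the gas phase that comes to 19.7 kcal/mol. Then come the two levels that share a second basis set. The first of them brings a barrier in electronic energy above the separated molecules at M06-2X/def2-TZVP//B3LYP-D3(BJ)/def2-SVP in the gas phase that comes to 20.1 kcal/mol. The second brings a barrier in electronic energy above the separated molecules at ωB97M-V/def2-TZVP//B3LYP-D3(BJ)/def2-SVP in the gas phase that comes to 20.9 kcal/mol.

Now the shifts, in the same order. For the level that keeps the basis set, set against B3LYP-D3(BJ)/def2-SVP, B3LYP/def2-SVP//B3LYP-D3(BJ)/def2-SVP raises the barrier, counted from the separated molecules, by 6.6 kcal/mol, both in electronic energy in the gas phase. I move to the second basis set. Here, set against B3LYP-D3(BJ)/def2-SVP, M06-2X/def2-TZVP//B3LYP-D3(BJ)/def2-SVP raises the barrier, counted from the separated molecules, by 7.0 kcal/mol, both in electronic energy in the gas phase. One level remains, and for it, set against B3LYP-D3(BJ)/def2-SVP, ωB97M-V/def2-TZVP//B3LYP-D3(BJ)/def2-SVP raises the barrier, counted from the separated molecules, by 7.8 kcal/mol, both in electronic energy in the gas phase.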